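Bonds to make and break, with labels from `C/[CH:8]=[C:4](/C)[O:9][B:3](C)C.C=C[CH:5]=[O:2]>>C=C[C@H:5]([C@H:8](C)[C:4](C)=[O:9])[O:2][B:3](C)C`: C8-C5 and B3-O2 form, O9-B3 breaks. The step drawn here, read from left to right, is an aldol addition of a boron enolate to an aldehyde over a ring of six in which boron passes from the enolate's oxygen to the aldehyde's.

Left side, molecule one: `C/[CH:8]=[C:4](/C)[O:9][B:3](C)C` is the boron enolate. C8 and C4 share the double bond. C8 bears a methyl group and a hydrogen, C4 bears a methyl group and O9, and O9 is tied to B3, which carries two methyl groups. Left side, molecule two: `C=C[CH:5]=[O:2]` is the aldehyde. C5 is double-bonded to O2 and bears a hydrogen and a vinyl group.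

Right side: one molecule, `C=C[C@H:5]([C@H:8](C)[C:4](C)=[O:9])[O:2][B:3](C)C`, a ketone with a boron-bound oxygen on the carbon chain. C4-O9 rises to a double bond, and C4 is the ketone carbon, with its methyl group beside it. C8-C4 drops to a single bond, and so does O2-C5. C5 carries four different groups: O2, a hydrogen, the vinyl group and C8. C8 also carries four: C4, C5, a methyl group and a hydrogen. Both are drawn as stereocentres with a defined configuration.

Both levels are run on one set of geometries, from B3LYP-D3(BJ)/def2-SVP; a reaction energy is the difference between the separate, relaxed molecules of the two sides; the comparison is of electronic energies in the gas phase. From B3LYP/def2-SVP to B3LYP-D3(BJ)/def2-SVP this step's reaction energy goes from -19.3 kcal/mol to -25.9 kcal/mol: the reaction energy shifts by -6.6 kcal/mol. Among the 54 steps counted for this class, the median shift is -5.6 kcal/mol, with eight of ten between -7.0 kcal/mol and -2.9 kcal/mol; this step, one of those counted, lies inside that span. With a further step of this class in hand, the estimate of the reaction energy at B3LYP-D3(BJ)/def2-SVP is the value at B3LYP/def2-SVP less 5.6 kcal/mol, give or take 2.7 kcal/mol, as far as that span reaches from the median; that margin is on the change of level alone. This step by the rule: -19.3 kcal/mol less 5.6 kcal/mol comes to -24.9 kcal/mol; the value computed at B3LYP-D3(BJ)/def2-SVP is -25.9 kcal/mol, a gap of 1.0 kcal/mol, inside the margin.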